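Question: in the step `CO[C@H:7]1[CH2:2][C@H:6]1O>>CO[CH2:7]/[CH:2]=[CH:6]\O`, which bonds change between the named atoms, and how high is its barrier? A methoxy group sits on C7 and a hydroxy group on C6, each of these carbons also bearing one hydrogen, and C2, the methylene carbon bonded to both, carries H2 and one further hydrogen. In this step a carbon-hydrogen bond forms, a carbon-carbon bond breaks, a carbon-hydrogen bond breaks and a carbon-carbon single bond becomes a double bond; the steps of its class, steps that start from one molecule, taken from two public data sets and computed anew, all share this pattern of bonds between the same elements. Of a structure only the changing bonds, and which of them have an atom in common, decide on membership; 10 non-hydrogen atoms is the largest member's size. The reactant is a cyclopropane, its three-membered ring made up of C2, C6 and C7, with the two oxygen-bearing carbons as ring neighbours. C7-C6 breaks, which opens the ring between these two carbons. H2 passes from C2 to C7, so C2-H2 breaks and C7-H2 forms in the same step. At the transition state the reacting atoms H2, C2, C6 and C7 form a ring of four atoms. The product `CO[CH2:7]/[CH:2]=[CH:6]\O` is an open-chain enol: C2-C6 is its new double bond, with C6 bearing the hydroxy group and one hydrogen and C2 one hydrogen, while C7 is now a methylene carbon with the methoxy group, joined to the double bond through C2. Electronic energies in the gas phase, barriers from the minimum at the reactant end of the path; both levels on geometries from B3LYP-D3(BJ)/def2-SVP. From B3LYP-D3(BJ)/def2-SVP to ωB97M-V/def2-TZVP this step's barrier goes from 72.3 kcal/mol to 68.7 kcal/mol: by -3.6 kcal/mol. The 309 steps of its class computed alike show +2.7 kcal/mol in the median for that change, eight of ten between +0.1 kcal/mol and +5.4 kcal/mol: this step lies under the lower end of that span. Take the barrier at B3LYP-D3(BJ)/def2-SVP of a next step computed alike and add the median of its class; the barrier at ωB97M-V/def2-TZVP should lie within 2.7 kcal/mol of that: in the class itself that held for eight of ten or more of the steps. If nothing is added, this step's barrier at B3LYP-D3(BJ)/def2-SVP is 3.6 kcal/mol off the one at ωB97M-V/def2-TZVP; the class's median added gives a sum of 75.0 kcal/mol, 6.3 kcal/mol away: outside the allowance; for this one step adding the median widens the miss. This step is one of the 309 steps counted.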